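`C[CH2:5][CH2:9][S@@:4](C)=[O:2]`

Which of the bonds H5-O2, H5-C5 and C9-S4 are made and which are broken when `C[CH2:5][CH2:9][S@@:4](C)=[O:2]>>C[CH:5]=[CH2:9].C[S:4][OH:2]` is read from left to right?

The step drawn here, read from left to right, is a sulfoxide syn elimination.

Start with the left side. The reactant `C[CH2:5][CH2:9][S@@:4](C)=[O:2]` is a sulfoxide: S4 carries a methyl group, a double bond to O2 and a three-carbon chain attached through C9. In that chain C9 is a methylene carbon, and its neighbour C5 holds H5, another hydrogen and the terminal methyl group. The drawing gives S4 a defined configuration. Two molecules stand on the right side. One is propene, `[CH2:9]=[CH:5]C`, with the methyl group on C5. The other is `C[S:4][OH:2]`, in which S4 holds a methyl group and a single bond to O2, and O2 bears the former H5. H5-C5 breaks and H5-O2 forms: H5 passes from C5 to O2. C9-S4 breaks as well, and C5-C9 rises to a double bond.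

Reaction energies are differences between the separate, relaxed molecules of the two sides; the geometries come from B3LYP-D3(BJ)/def2-SVP and stay the same at both levels; the comparison is of electronic energies in the gas phase.

For this step the calculation gives a reaction energy of 11.2 kcal/mol at B3LYP-D3(BJ)/def2-SVP and of 18.1 kcal/mol at B3LYP-D3(BJ)/def2-TZVP, a shift of +6.9 kcal/mol.

In this class, with 87 steps counted, the median shift is +5.3 kcal/mol and eight of ten fall between +2.9 kcal/mol and +6.2 kcal/mol; this step is not among those counted; it lies over that span.

As to a further step of the class, the class's rule gives its reaction energy at B3LYP-D3(BJ)/def2-TZVP as the one at B3LYP-D3(BJ)/def2-SVP plus 5.3 kcal/mol; the margin is 2.4 kcal/mol, as far as that span reaches from the median; what the margin covers is the shift's spread among the counted steps, not the error of either level.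

Applied to this step, the rule turns 11.2 kcal/mol into 16.5 kcal/mol (plus 5.3 kcal/mol), where B3LYP-D3(BJ)/def2-TZVP gives 18.1 kcal/mol, a gap of 1.6 kcal/mol, inside the margin; a step beyond the span's end nearer the median can still lie inside the margin, which is the span's longer side.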